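`CC(C)(C)[S@@:1](=[O:3])[S:6][CH2:5]c1ccccc1`

One bond has to be made, H5-O3, and two have to be broken, H5-C5 and S6-S1, in `CC(C)(C)[S@@:1](=[O:3])[S:6][CH2:5]c1ccccc1>>CC(C)(C)[S:1][OH:3].c1ccc([CH:5]=[S:6])cc1`. As drawn, from left to right, this step is a syn elimination of a thiosulfinate over five centres, giving a thiocarbonyl compound and a sulfenic acid. Read the drawing atom by atom. On the left, H5 is bonded to C5, the carbon that also carries the phenyl ring and S6. S1 carries the tert-butyl group, O3 and S6. On the right, the former H5 is bonded to O3, so one molecule holds S1, O3 and H5, and the other holds C5 and S6. The drawing asks for two further changes: S1-O3 drops to a single bond, and C5-S6 rises to a double bond. Around the reacting atoms of the transition state, H5, O3, S1, S6 and C5 form a ring of five atoms. That much is drawn or counted. The timing stays open, and nothing about it is taken on trust here. It has to come from the calculation alone.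

What follows is electronic energy at B3LYP-D3(BJ)/def2-SVP in the gas phase, with each barrier counted from the minimum at the reactant end of the path, wherever nothing else is named. The bond orders are of Wiberg's kind, in the IAO basis and the charges are IAO charges.

Take H5 and its two partners, C5 and O3, and add S6-S1. What distances and bond orders does the calculation actually find for them at an opening point of the path? Once 2% of the stretch of the path in which the bonds change lies behind, the electronic energy at B3LYP-D3(BJ)/def2-SVP in the gas phase has come to 3.8 kcal/mol above the minimum at the reactant end of the path; H5-O3 measures 1.91 Å (bond order 0.07), H5-C5 measures 1.11 Å (0.86), S6-S1 measures 2.33 Å (0.70).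

The point to test next is the saddle point itself. Where does the transition state lie? The transition state lies at 44% of the stretch of the path in which the bonds change. How high does the energy stand there? The calculation gives a barrier of 14.8 kcal/mol at B3LYP-D3(BJ)/def2-SVP in the gas phase, in electronic energy, above the minimum at the reactant end of the path. Beside it stands a barrier of 24.9 kcal/mol at ωB97M-V/def2-TZVP//B3LYP-D3(BJ)/def2-SVP in the gas phase, in electronic energy, above the minimum at the reactant end of the path. How far have the bond changes come at that saddle point? Judged by how far the bond changes have come at the transition state, 51% on average (under 40% early, over 60% late), the transition state is central; the per cent of the stretch says where it lies on the way, which is another measure.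

Now the hydrogen itself, the atom shared by two of the changing bonds. Do H5-C5 and H5-O3 change together, or one after the other? Along the path H5-C5 and H5-O3 change together. At the transition state, H5-C5 and H5-O3 are about equally far along. And S6-S1, the third bond on the list: at what point of the stretch has it changed by half? S6-S1 is half changed at 45% of the stretch of the path in which the bonds change. Along the path the bonds change in one stage.

Beyond the saddle point, the same atoms deserve a second look. What has become of H5-O3, H5-C5 and S6-S1 at a point on the far side? Once 73% of the stretch of the path in which the bonds change lies behind, the electronic energy at B3LYP-D3(BJ)/def2-SVP in the gas phase has come to 8.1 kcal/mol above the minimum at the reactant end of the path; H5-O3 measures 1.00 Å (bond order 0.76), H5-C5 measures 1.85 Å (0.10), S6-S1 measures 2.70 Å (0.23). At 73% of that stretch the path is not yet at its end: the energy there lies 3.4 kcal/mol above the minimum at the product end of the path. The step carries a reaction energy of 4.7 kcal/mol at B3LYP-D3(BJ)/def2-SVP in the gas phase, in electronic energy, between the minima at the two ends of the path. Oxidised sulfur needs a larger basis than def2-SVP. This step's reaction energy is better taken from ωB97M-V/def2-TZVP, which on the same geometries gives +14.3 kcal/mol.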